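`OC[C:5](/[CH:4]=[CH:9]\[CH:6]=[CH2:1])=[CH2:8]>>OC[C:5]1=[CH:4][CH:9]=[CH:6][CH2:1][CH2:8]1`

`c1coc([C:5](/[CH:4]=[CH:9]\[CH:6]=[CH2:1])=[CH2:8])n1>>c1coc([C:5]2=[CH:4][CH:9]=[CH:6][CH2:1][CH2:8]2)n1`

Each of the two reactions drawn here, read from left to right, is a 6 pi electrocyclic ring closure.

The two structures differ at one place: the group on C5 is hydroxymethyl in the hydroxymethyl member and oxazol-2-yl in the oxazol-2-yl member. In the hydroxymethyl member this group is a methylene carrying a hydroxyl. In the oxazol-2-yl member it is a five-membered ring of three carbons, one oxygen and one nitrogen, attached through the carbon that stands between the oxygen and the nitrogen. The rest of each reactant is one open-chain conjugated triene, with its double bonds drawn at C1-C6, C9-C4 and C5-C8. C1 and C8 are its two methylene ends. In both reactions C1-C8 forms, and it is the one new bond; no bond is drawn as breaking outright. C1-C6, C9-C4 and C5-C8 each drop to a single bond, while C6-C9 and C4-C5 each rise to a double bond. C5 forms no new bond to a further atom, and it is bonded to C8, so the changed group sits next to an atom of the new bond. Each product is a six-membered carbocycle with two conjugated ring double bonds, and the changed group stands on a doubly bonded ring carbon.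

No lower barrier is named where the two lie within 1.0 kcal/mol; each structure is the one optimised in the gas phase, and the solvent model is laid on it by a single point; the two barriers have one kind of zero: the reactant at its lowest located minimum; all barriers here are electronic energies from one level, B3LYP-D3(BJ)/def2-SVP.

The hydroxymethyl member's barrier stands at 26.0 kcal/mol and the oxazol-2-yl member's at 23.2 kcal/mol in the gas phase, a gap of 2.8 kcal/mol with the oxazol-2-yl member as the lower.

In a conductor-like polarizable continuum model of toluene, the hydroxymethyl member has a barrier of 25.9 kcal/mol and the oxazol-2-yl member one of 23.1 kcal/mol; the gap is 2.8 kcal/mol, and the lower barrier is the oxazol-2-yl member's.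

The change from the gas phase to the conductor-like model of toluene moves the hydroxymethyl member's barrier by -0.1 kcal/mol and the oxazol-2-yl member's by -0.1 kcal/mol; the gap, the oxazol-2-yl member's barrier less the hydroxymethyl member's, stays at -2.8 kcal/mol: no move, to the tenth.

Among 108 counted pairs that 88 reactions of the class form, a barrier's move has a median size of 0.1 kcal/mol, a gap's move one of 0.1 kcal/mol, and eight of ten gaps move by no more than 0.3 kcal/mol; the order that is called in the gas phase, in 74 pairs, stands in the conductor-like model of toluene in 70, is turned round in none and is too close to call in 4; this pair is among those counted.

Where a further pair of the class comes in, the estimate of the gap in the conductor-like model of toluene is the gap in the gas phase, to within 0.3 kcal/mol in eight cases of ten; a single barrier moves no further here than a gap: 0.1 kcal/mol in the median against 0.1 kcal/mol; none of these numbers says how accurate the continuum model is.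

This pair's own move of the gap, 0.0 kcal/mol, lies within the 0.3 kcal/mol of eight in ten; the order of the two holds, with the oxazol-2-yl member the lower in the gas phase as in the conductor-like model of toluene.

How often such an estimate holds was counted on some computed cases of the class; for further cases it may hold less often.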